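`CS(=O)(=O)/[CH:6]=[CH:5]/[CH:4]=[CH2:8].FC[CH:7]=[O:1]`

The methylsulfonyl group sits on C6, at one end of the chain of C6, C5, C4 and C8, and C8 at the other end is a methylene end. The fluoromethyl group sits on the aldehyde carbon C7, which is double-bonded to O1. The reaction as drawn is `CS(=O)(=O)/[CH:6]=[CH:5]/[CH:4]=[CH2:8].FC[CH:7]=[O:1]>>CS(=O)(=O)[C@@H:6]1[CH:5]=[CH:4][CH2:8][C@@H:7](CF)[O:1]1`. As drawn, from left to right, this step is a hetero-Diels-Alder reaction of a diene with a heterodienophile. Two new bonds form, C8-C7 and C6-O1. The product carries a six-membered ring of C6, C5, C4, C8, C7 and O1.

The forecaster reasoned that a carbonyl partner would suit an electron-poor diene poorly. It reasoned that the sulfonyl group would lower the diene's highest occupied level, and it thought that the fluoromethyl group would lower the carbonyl's levels as well. The forecaster argued that the new carbon-oxygen bond would repay the lost carbonyl pi bond less well than a carbon-carbon bond would. The forecaster inferred a barrier from these points. For the reaction, the forecaster pictured two pi bonds traded for two sigma bonds, one of them a carbon-oxygen bond. It expected the sulfonyl group to stabilize the oxygen-bearing carbon only weakly. The forecaster concluded that the cycloadduct would lie below the separated reactants.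

The transition state is exo, and its reacting atoms form a ring of six atoms. Unless the sentence names something else, read every energy as electronic energy at ωB97M-V/def2-TZVP on geometries from B3LYP-D3(BJ)/def2-SVP in the gas phase and every barrier as measured from the separated molecules. The calculation gives a barrier of 24.5 kcal/mol above the separated molecules, in electronic energy at ωB97M-V/def2-TZVP//B3LYP-D3(BJ)/def2-SVP in the gas phase. The blind forecast of 24.0 kcal/mol for the barrier in electronic energy above the separated molecules at ωB97M-V/def2-TZVP//B3LYP-D3(BJ)/def2-SVP in the gas phase was 0.5 kcal/mol too low, which counts as a hit.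

The same saddle point has other barriers in other kinds of energy. With the zero-point term the figure becomes a barrier of 27.0 kcal/mol above the separated molecules, in electronic energy with zero-point energy at ωB97M-V/def2-TZVP//B3LYP-D3(BJ)/def2-SVP in the gas phase. The enthalpy of activation is the difference in enthalpy between the saddle point and the separated molecules. Next comes a barrier of 25.9 kcal/mol above the separated molecules, in enthalpy at ωB97M-V/def2-TZVP//B3LYP-D3(BJ)/def2-SVP in the gas phase. The step to free energy brings a barrier of 40.4 kcal/mol above the separated molecules, in free energy (harmonic, 1 atm) at ωB97M-V/def2-TZVP//B3LYP-D3(BJ)/def2-SVP in the gas phase. A different treatment of the low modes and a change of standard state bring a barrier of 39.0 kcal/mol above the separated molecules, in free energy (low modes after Grimme, 1 M) at ωB97M-V/def2-TZVP//B3LYP-D3(BJ)/def2-SVP in the gas phase.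

The level of theory is the next thing to vary: one set of structures, the saddle point and the minima on both sides as optimised at B3LYP-D3(BJ)/def2-SVP, gives a barrier in electronic energy above the separated molecules in the gas phase of 17.1 kcal/mol at B3LYP-D3(BJ)/def2-SVP, 24.6 kcal/mol at B3LYP/6-31G(d), 22.7 kcal/mol at B3LYP-D3(BJ)/def2-TZVP, 21.4 kcal/mol at ωB97X-D/def2-SVP and 24.5 kcal/mol at ωB97M-V/def2-TZVP.

Continuum models come last: going from the gas phase to the SMD (solvation model based on density) continuum model of acetonitrile at B3LYP-D3(BJ)/def2-SVP, in electronic energy, raises the barrier, counted from the separated molecules, by 2.2 kcal/mol, and going from the gas phase to the SMD (solvation model based on density) continuum model of toluene at B3LYP-D3(BJ)/def2-SVP, in electronic energy, raises the barrier, counted from the separated molecules, by 1.2 kcal/mol.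

The path ends with a reaction energy that comes to -30.5 kcal/mol between the minima at the two ends of the path, in electronic energy at ωB97M-V/def2-TZVP//B3LYP-D3(BJ)/def2-SVP in the gas phase. The step also has a reaction energy that comes to -32.6 kcal/mol between the separate, relaxed molecules of the two sides, in electronic energy at ωB97M-V/def2-TZVP//B3LYP-D3(BJ)/def2-SVP in the gas phase. The blind forecast of -15.0 kcal/mol for the reaction energy in electronic energy between the separate, relaxed molecules of the two sides at ωB97M-V/def2-TZVP//B3LYP-D3(BJ)/def2-SVP in the gas phase was 17.6 kcal/mol too high.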